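Bonds to account for in `c1ccc([C@@H:6]2[CH:4]=[C:8](c3ccco3)[CH2:5][N:2]=[N:9]2)cc1>>c1ccc(/[CH:6]=[CH:4]/[C:8](c2ccco2)=[CH2:5])cc1.[N:2]#[N:9]`: C5-N2 and C6-N9 break, C5-C8 and C4-C6 each rise to a double bond, N9-N2 rises to a triple bond, and C8-C4 drops to a single bond. The step drawn here, read from left to right, is a retro-Diels-Alder loss of dinitrogen from a 3,6-dihydropyridazine to a diene.

Notes to self, going through the reactant atom by atom. It is a six-membered ring with two neighbouring nitrogens joined by a double bond, and with one carbon-carbon double bond opposite them. Going round the ring: C6, C4, C8, C5, N2, N9, then back to C6. C4 and C8 are the two alkene carbons. Each nitrogen has one carbon neighbour: N2 is bonded to C5, and N9 is bonded to C6. So both bonds that break are carbon-nitrogen bonds, one on each side of the nitrogen pair.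

Now what the reacting atoms carry. C5 is a plain methylene: two hydrogens and no other group. C6 carries one hydrogen and a phenyl group, and it is the one stereocentre of the reactant. C4 carries one hydrogen. C8 carries no hydrogen; its substituent is a furan ring, attached through the ring carbon next to the furan oxygen. So the two carbons that give up a bond to nitrogen differ as drawn: C5 bears hydrogens alone, while C6 bears the phenyl group. The furan ring stands on C8, between C5 and C4, on a carbon with no bond to nitrogen.

The product side has two molecules. Dinitrogen is N2 and N9 alone, with nothing attached. The other is an open-chain diene with C5, C8, C4 and C6 in a row. C5 is a terminal methylene double-bonded to C8, and C8 keeps the furan ring. C4-C6 is the other double bond, drawn trans, with the phenyl group on C6. The diene has no stereocentre at carbon. Counting bonds as drawn, the reactant ring has two double bonds, and the product side has two double bonds and one triple bond. No hydrogen moves: C5 keeps two, and C4 and C6 keep one each. No bond inside the phenyl group or the furan ring changes.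

Counted from the minimum at the reactant end of the path, the energies are electronic, at B3LYP-D3(BJ)/def2-SVP in the gas phase; how far a bond has come is measured by the share made of its change in Wiberg bond order from end to end of the path. The barrier comes to 6.4 kcal/mol, the reaction energy to -34.3 kcal/mol. At the saddle point C5-N2 measures 1.66 Å (bond order 0.73) and C6-N9 measures 1.95 Å (bond order 0.51). On the mean the two breaking bonds have come 34% of their way at the saddle point; the 274 steps of its class computed alike show a median of 38%, eight of ten between 35% and 41%: this step lies at the lower edge of that span, within a point of its end. Halved at the median of their reaction energies, -31.5 kcal/mol, these steps show a median of 38% at the saddle points of the more downhill half and of 39% in the other half: within a point of each other: in this class the two halves do not part; this step is of the more downhill half. Three classes, computed alike and ordered by their median reaction energies, each with that median and, behind it, the median of how far the bonds have come at its saddle points: this step's own class, 274 steps: -31.5 kcal/mol, 38%; 195 steps of the kind a rearrangement of an isocyanide to a nitrile: -19.3 kcal/mol, 61%; 74 steps of the kind a loss of dinitrogen from a 2,5-disubstituted tetrazole to a nitrile imine: +20.4 kcal/mol, 68%. On a next step of this step's class allow for 3 points to either side of the class's median: eight of ten or more of its steps lie within that.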